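On seeing the two structures, `[H]/N=[C:7](\C)[NH2:6]` and `[H]/N=[CH:8]\[N:1](N)N`, the forecaster thought of a four-centre exchange in which two nitrogen atoms swap carbons. The drawn structures fix what has to change. In the reactants N6 is bonded to C7, the carbon that bears the methyl group, and N1, which bears two amino groups, is bonded to C8, the carbon that bears a hydrogen. In the products `[H]/N=[C:7](\C)[N:1](N)N` and `[H]/N=[CH:8]\[NH2:6]` the partners are exchanged. C7-N1 forms and N6-C8 forms, while C7-N6 breaks and N1-C8 breaks, and the four reacting atoms make up a ring of four atoms at the saddle point.

The forecaster reasoned that an exchange of this kind has no stabilising orbital arrangement. It reasoned that both carbons would have to give up their conjugation with the departing nitrogen. Each nitrogen was thought to be able to use its lone pair on the neighbouring imine carbon, and that help was expected to take something off the cost. The forecaster concluded that the small ring and the lost conjugation in both partners would keep the barrier high all the same. The forecaster argued that the same types of bond stand on both sides, so that the two sides should differ little in energy. From that it inferred that the transition state should be central.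

On the individual bonds, the forecaster judged the unsubstituted amino nitrogen N6 to be the better nucleophile. It thought C8 the more electrophilic and more accessible of the two carbons, so that N6-C8 was expected to be close to a formed bond. The forecaster pictured N1 with its two amino groups as the better leaving group, so that N1-C8 should be noticeably stretched.

Bond orders (Wiberg, IAO basis) and IAO charges are ours, at B3LYP-D3(BJ)/def2-SVP on the geometries of the RGD1 data set. The saddle point and the energies are that set's own: electronic energies at B3LYP-D3/TZVP in the gas phase, each side as the set optimised it, each molecule on its own. The set assigned the saddle point to this reaction with a trained classifier, and it reports no path followed from it at a DFT level.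

The geometry of the four-membered ring comes before the energies. For the bond between the amino nitrogen and the hydrogen-bearing carbon, the optimised saddle point has N6-C8 measuring 1.60 Å at the transition state. On this distance, the forecast of 1.55 Å for N6-C8 was 0.05 Å too short, which counts as a hit. The bond that this same carbon gives up appears as N1-C8 measuring 1.89 Å; here the forecast of 1.75 Å for N1-C8 was 0.14 Å too short, which counts as a hit. The other two edges of the ring, both at the methyl-bearing carbon, are C7-N1 measuring 1.82 Å and C7-N6 measuring 1.53 Å.

Bond orders give a second reading of the same picture. At C8, N6-C8 has made 62% of its change in bond order, and N1-C8 has made 62% of its change in bond order. At C7, C7-N1 has made 44% of its change in bond order, and C7-N6 has made 30% of its change in bond order. Over the whole ring, the four forming and breaking bonds have made 49% of their change in bond order on average. As to where the saddle point lies between the two sides, the blind forecast that the transition state would be central holds: this is a central transition state.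

The energies complete the case. The two sides are separated by a 1.9 kcal/mol reaction energy. For the back reaction the data set has a reverse barrier of 61.7 kcal/mol above the separate products. In the forward direction the calculation gives a 63.6 kcal/mol barrier above the separate reactants. The blind forecast of 65.0 kcal/mol for the barrier was 1.4 kcal/mol too high, which counts as a hit.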